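`O=[N+]([O-])[C:1](COC/[CH:9]=[CH:5]/[CH:3]=[CH2:7])=[CH2:6]`

A: Two bonds have to be made, C7-C6 and C9-C1, in this step: `O=[N+]([O-])[C:1](COC/[CH:9]=[CH:5]/[CH:3]=[CH2:7])=[CH2:6]>>O=[N+]([O-])[C@@:1]12COC[C@H:9]1[CH:5]=[CH:3][CH2:7][CH2:6]2`. C3-C5 rises to a double bond. C7-C3, C5-C9 and C6-C1 each drop to a single bond.

B: Walk me through the reactant. What carries what?

A: One open chain holds everything. C1 bears the nitro group and a double bond to C6, a methylene end. From C1 a methylene, an oxygen and a second methylene lead to C9. C9 is double-bonded to C5, C5 is joined to C3, and C3 is double-bonded to C7, the other methylene end.

B: And the product?

A: C6 is now bonded to C7, and C1 to C9. The product has a six-membered all-carbon ring fused to a five-membered ring that holds the oxygen. C1 and C9 are the two fusion atoms, C1 with the nitro group, C9 with a hydrogen. The one carbon-carbon double bond left is C3-C5. As drawn, from left to right, this step is an intramolecular Diels-Alder reaction.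

B: On what footing do the numbers stand?

A: For the energies, the level is B3LYP-D3(BJ)/def2-SVP in the gas phase, the energies are given in electronic energy and a barrier is counted from the minimum at the reactant end of the path, unless something else is named. For the bonds, the charges are IAO charges and the bond orders are of Wiberg's kind, in the IAO basis.

B: Where does the transition state lie?

A: The transition state lies at 44% of the stretch of the path in which the bonds change. In that structure the ring fusion is trans.

B: What do C7-C6 and C9-C1 measure at that point, and what is its energy?

A: 44% of the way along the stretch of the path in which the bonds change, the electronic energy at B3LYP-D3(BJ)/def2-SVP in the gas phase lies 13.6 kcal/mol above the minimum at the reactant end of the path; C7-C6 measures 2.26 Å (bond order 0.36), C9-C1 measures 2.33 Å (0.22).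

B: What barrier does that make?

A: The calculation finds a 13.6 kcal/mol barrier above the minimum at the reactant end of the path, in electronic energy at B3LYP-D3(BJ)/def2-SVP in the gas phase. Beside it stands a 19.1 kcal/mol barrier above the minimum at the reactant end of the path, in electronic energy at ωB97M-V/def2-TZVP//B3LYP-D3(BJ)/def2-SVP in the gas phase.

B: How far have the two forming bonds come at the transition state?

A: The two forming bonds have made 29% of their change in bond order at the transition state, on average: by that measure (under 40% early, over 60% late) it is early; where it lies on the way, in per cent of the stretch, is another measure. The path has a single stage.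

B: Past the saddle point, what do C7-C6 and C9-C1 show?

A: 74% of the way along the stretch of the path in which the bonds change, the electronic energy at B3LYP-D3(BJ)/def2-SVP in the gas phase lies 3.6 kcal/mol below the minimum at the reactant end of the path; C7-C6 measures 1.80 Å (bond order 0.86), C9-C1 measures 2.02 Å (0.61). At 74% of that stretch the path is not yet at its end: the energy there lies 31.6 kcal/mol above the minimum at the product end of the path. The step has a reaction energy that comes to -35.2 kcal/mol between the minima at the two ends of the path, in electronic energy at B3LYP-D3(BJ)/def2-SVP in the gas phase.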